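Question: the diene `C/[CH:4]=[CH:2]/[CH:1]=[CH:5]/C#N` and the dienophile `N#C[CH:6]=[CH2:3]` can join in four ways; how do the four barriers compare, and what goes with them?

Read the drawn structures to begin with. The diene chain runs C4, C2, C1, C5. A methyl group sits on C4 and a cyano group on C5. In the dienophile, C6 carries a cyano group and C3 is a plain methylene end. In every path a ring of six atoms closes at the transition state, C4-C2, C1-C5 and C6-C3 each drop to a single bond, and C2-C1 rises to a double bond. The fork lies in which ends meet. In path 2 and path 1 the new bonds are C4-C3 and C5-C6, so the two cyano groups end up on neighbouring ring carbons, as in `C[C@@H:4]1[CH:2]=[CH:1][C@H:5](C#N)[C@@H:6](C#N)[CH2:3]1` and `C[C@@H:4]1[CH:2]=[CH:1][C@H:5](C#N)[C@H:6](C#N)[CH2:3]1`. In path 4 and path 3 the new bonds are C4-C6 and C5-C3, so the cyano group of C6 ends up next to the methyl-bearing carbon, as in `C[C@H]1C=C[C@@H](C#N)C[C@@H]1C#N` and `C[C@H]1C=C[C@@H](C#N)C[C@H]1C#N`. Within each pair the shapes differ: path 2 and path 1 are exo and endo, and path 4 and path 3 are exo and endo as well.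

The forecaster mistook the methyl end of the diene for its richer terminus, though the cyano group on C5 makes C4 the electron-poor one, and reasoned that the methylene end of the dienophile would be its poorer end. It reasoned that these two ends should be the ones to pair, so that path 2 and path 1 should have the smaller barriers. For path 4 and path 3 the forecaster, on the same mistaken premise, expected a mismatch, with the methylene end meeting the cyano-bearing terminus of the diene. Within the first pair the forecaster thought that the endo shape would bring the two cyano groups closer and set their dipoles against each other, so that path 2 should come below path 1. Within the second pair the forecaster expected the exo path 4 to come below the endo path 3.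

For the energies, the level is ωB97M-V/def2-TZVP//B3LYP-D3(BJ)/def2-SVP in the gas phase and the energies are given in electronic energy, unless something else is named; a barrier is counted from the separated molecules. On the order of the four barriers, the blind forecast that the barriers would rise in the order path 2, path 1, path 4 and path 3 does not hold: in rising order of the barrier in electronic energy above the separated molecules at ωB97M-V/def2-TZVP//B3LYP-D3(BJ)/def2-SVP in the gas phase: path 4, 19.5 kcal/mol, and path 3, 19.7 kcal/mol, about the same; path 2, 21.1 kcal/mol, and path 1, 21.4 kcal/mol, about the same.

Next the size of the gaps. Within the second regiochemistry, the barrier in electronic energy above the separated molecules at ωB97M-V/def2-TZVP//B3LYP-D3(BJ)/def2-SVP in the gas phase of path 3 and that of path 4 lie 0.2 kcal/mol apart, which counts as about the same, and path 4 and path 3 lie too close to name a winner. Across the two regiochemistries, the barrier in electronic energy above the separated molecules at ωB97M-V/def2-TZVP//B3LYP-D3(BJ)/def2-SVP in the gas phase of path 2 lies 1.6 kcal/mol above that of path 4. The whole series spans a range of 1.9 kcal/mol between the lowest and the highest value of the barrier in electronic energy above the separated molecules at ωB97M-V/def2-TZVP//B3LYP-D3(BJ)/def2-SVP in the gas phase in the series.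

Now the geometry of the saddle points. In the calculation, the transition state is early in all four paths. For the two forming bonds, C4-C3 at the transition state of path 2, 2.07 Å, is shorter than C5-C6, 2.43 Å. Its endo partner has lengths of 2.09 Å for C4-C3 and 2.40 Å for C5-C6 at the transition state of path 1. With the other pairing of ends, C4-C6 at the transition state of path 4, 2.35 Å, is longer than C5-C3, 2.13 Å. The optimised structure of the last saddle point has lengths of 2.33 Å for C4-C6 and 2.16 Å for C5-C3 at the transition state of path 3.

The product side remains. For the four products, in rising order of the reaction energy in electronic energy between the separate, relaxed molecules of the two sides at ωB97M-V/def2-TZVP//B3LYP-D3(BJ)/def2-SVP in the gas phase: path 4, -42.6 kcal/mol; path 3, -41.3 kcal/mol, and path 2, -41.2 kcal/mol, about the same; path 1, -39.9 kcal/mol. Does the reaction energy go along with the barrier here?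

Among the four paths, in every pair that differs in both, the lower barrier in electronic energy above the separated molecules at ωB97M-V/def2-TZVP//B3LYP-D3(BJ)/def2-SVP in the gas phase goes with the lower reaction energy between the separate, relaxed molecules of the two sides; in one further pair the barrier differs though the reaction energy does not.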